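The first reaction is `[H]/N=[C:6](/[CH3:10])[CH:8](C)[CH:3]=O>>C[CH:8]=[C:6]=N.O=[CH:3][CH3:10]`, and the second reaction is `C[C:2](O[CH2:13]N)=[C:9](C)[CH3:14]>>C[C:2]1([C:9](C)=[CH2:14])O[CH:13]1N.[H][H]`.

Consider the first reaction in its own terms. What goes in is a single open-chain molecule, `[H]/N=[C:6](/[CH3:10])[CH:8](C)[CH:3]=O`, with five carbon atoms, one nitrogen and one oxygen. The imine carbon C6 carries three partners: the nitrogen, which bears one hydrogen; the methyl carbon C10; and C8. C8 in turn carries one hydrogen, a methyl group and the aldehyde carbon C3, and C3 holds the oxygen in a carbonyl group and one hydrogen of its own. C8 stands between two unsaturated carbons, the imine carbon on one side and the aldehyde carbon on the other.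

Four bonds change in this step. C10-C3 forms, and this new bond joins the methyl carbon to the aldehyde carbon. C8-C3 breaks, which takes the aldehyde carbon off the chain. C10-C6 breaks, which takes the methyl carbon off the imine carbon. C8-C6 rises to a double bond. The four labelled carbons C10, C3, C8 and C6 are the reacting atoms, and at the transition state they form a ring of four atoms. Every one of these four bonds joins carbon to carbon. The nitrogen keeps its hydrogen, the oxygen stays on C3, and each hydrogen on a carbon stays on the carbon that bore it at the start.

Two molecules come out of the one that went in. One contains C3 and C10: the carbonyl group now bears a methyl group in place of the old chain, and the product is acetaldehyde. The other contains C8, C6 and the nitrogen: C8, with its hydrogen and its methyl group, is double-bonded to C6, and C6 is double-bonded to the nitrogen. Two double bonds in a row on C6 are the new feature of this product. The two products share the five carbon atoms of the reactant, three in the one and two in the other.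

Each barrier is counted from the minimum at the reactant end of the path; all stand at ωB97M-V/def2-TZVP on geometries from B3LYP-D3(BJ)/def2-SVP in the gas phase. A frequency calculation at B3LYP-D3(BJ)/def2-SVP gives the zero-point and thermal terms; the temperature is 298.15 K. The first reaction's barrier in kcal/mol: electronic energy 94.2; with zero-point energy 90.6; enthalpy 90.6; free energy (harmonic, 1 atm) 91.0; free energy (low modes after Grimme, 1 M) 90.8.

The second reaction likewise begins with a single open-chain molecule, `C[C:9]([CH3:14])=[C:2](C)O[CH2:13]N`, this time with six carbon atoms, one oxygen and one nitrogen. Its double bond, C2-C9, has four substituents. C2 carries a methyl group and the ether oxygen; C9 carries a methyl group and the methyl carbon C14, of whose three hydrogens one is named H14. The ether oxygen is bonded in turn to C13, a carbon with an amino group and two hydrogens, one of them named H13. The molecule is an enol ether with an aminomethyl group on its oxygen.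

Six bonds change in this step. C13-H13 breaks and C14-H14 breaks. H13-H14 forms, and the pair departs as a hydrogen molecule. C13-C2 forms, and this new bond links the two carbons on either side of the ether oxygen. C2-C9 drops to a single bond and C14-C9 rises to a double bond, which places the double bond at the end of the chain, on C14. At the transition state the reacting atoms C13, H13, H14, C14, C9 and C2 form a ring of six atoms, four carbons and two hydrogens.

The organic product keeps all six carbon atoms, the oxygen and the nitrogen. C2, C13 and the oxygen now make a ring of three atoms. C13 has kept its amino group and its remaining hydrogen. C2 has kept its methyl group and now carries, outside the ring, C9, which bears a methyl group and a double bond to the methylene end C14. The other product is a hydrogen molecule, built from H14 and H13.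

The second reaction's barrier in kcal/mol: electronic energy 98.4; with zero-point energy 92.3; enthalpy 91.6; free energy (harmonic, 1 atm) 93.8; free energy (low modes after Grimme, 1 M) 93.4.

Read across both drawings, one or more of the bonds that form or break in the second reaction end at a hydrogen atom, in the first reaction none does; both start from one molecule and end as more than one; the two are paired because their electronic barriers lie within 5.0 kcal/mol, their heavy atoms within three, they share no molecule and are not of one class.

On the left of each drawing stands one open-chain molecule with one oxygen and one nitrogen, and on the right of each stand two molecules. The first reaction divides its carbon atoms between the two products, with the nitrogen in one and the oxygen in the other. The second reaction keeps its carbon atoms, its oxygen and its nitrogen in one product and sends out a molecule that contains hydrogen alone. Two carbon-carbon bonds break in the first reaction and one forms; in the second reaction two bonds to hydrogen break, and one carbon-carbon bond and one bond between two hydrogens form. The ring at the transition state holds four carbon atoms in the first reaction; in the second reaction it holds four carbon atoms and two hydrogens. In each reaction one carbon-carbon single bond of the reactant is drawn double in the product. The functional groups differ as well: an imine and an aldehyde go into the first reaction, an enol ether and an amine into the second.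

From 1 atm to 1 M neither free-energy barrier moves: in each reaction one species becomes one saddle point. Apart from the standard state, the last step moves the first reaction's barrier by -0.2 and the second's by -0.4 kcal/mol: the low modes' treatment after Grimme.

The second reaction's barrier is the higher in both: by 4.2 kcal/mol in electronic energy and by 2.6 kcal/mol in free energy (low modes after Grimme, 1 M), a gap narrower by 1.6 kcal/mol. Step by step, the first reaction's barrier less the second's changes by +2.5 with zero-point energy, by +0.7 on the way to enthalpy, by -1.8 on the way to free energy and by +0.2 kcal/mol in the last step: together +1.6 kcal/mol, from -4.2 kcal/mol in electronic energy to -2.6 kcal/mol in free energy (low modes after Grimme, 1 M); a plus raises the first reaction's barrier against the second's. The largest of the four parts is that of zero-point energy; among pairs of this kind (a hydrogen at the changing bonds in one reaction alone; both from one molecule to more than one) drawn as this one is, computed alike, in which one step leads at all, it is that step in 81 of every 100; what zero-point energy gives, the step to free energy takes back in part. Adding zero-point energy moves the second reaction's barrier by -6.1 and the first reaction's by -3.6 kcal/mol: the second reaction's step is the lower by 2.5 kcal/mol.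

C13-H13 sits in the second reaction on the carbon that carries the amino group and the ether oxygen. In the calculation, above 2,500 cm-1 the first reaction has nine modes in the reactant and nine at the saddle point, the second thirteen and eleven; in both the first count equals the number of bonds to hydrogen atoms; in the second reaction two bonds to hydrogen break, C13-H13 and C14-H14, and two such modes are missing at the saddle point; in the first reaction none breaks and none is missing. Sorted into the stretches of the bonds to hydrogen and everything else, of the two zero-point steps the modes above 2,500 cm-1 give +0.3 in the first reaction and -8.1 kcal/mol in the second, 8.4 kcal/mol apart, the lower in the second reaction; all other modes together give -3.9 in the first and +2.0 kcal/mol in the second. For the present pair, as in 82 of 100 pairs of this kind, the reaction with a hydrogen among the atoms whose bonds form or break has the lower zero-point step; this share is counted over all pairs of the kind, and asks only which zero-point step is the lower. The modes above 2,500 cm-1 are the stretches of the bonds to hydrogen; in the second reaction the two bonds to hydrogen that break have no such stretch at the saddle point, and these stretches' zero-point energy comes off the barrier; of the 8.4 kcal/mol that the modes above 2,500 cm-1 put between the two zero-point steps, all other modes together take back 5.9 kcal/mol.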